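`Brc1ccc([S@:1]([S:6][CH3:4])=[O:9])cc1>>[CH2:4]=[S:6].Brc1ccc([S:1][OH:9])cc1`

`Fc1c(F)c(F)c([S@:1]([S:6][CH3:4])=[O:9])c(F)c1F>>[CH2:4]=[S:6].Fc1c(F)c(F)c([S:1][OH:9])c(F)c1F`

Read from left to right, both reactions drawn here are of one class: each is a syn elimination of a thiosulfinate over five centres, giving a thiocarbonyl compound and a sulfenic acid.

The 4-bromophenyl member and the pentafluorophenyl member share one reacting unit, and every bond that is drawn as forming or breaking lies inside it. In each starting molecule, C4 is the carbon of a methyl group and carries H4, one of its three hydrogens. C4 is bonded to the sulfur S6, and S6 is bonded to the sulfinyl sulfur S1, which also holds the oxygen O9 and an aromatic ring. In both reactions H4-C4 breaks, H4-O9 forms and S6-S1 breaks. C4-S6 rises to a double bond, and S1-O9 drops to a single bond. O9 remains attached to S1 and bears H4 in the product.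

The two members differ only in the group on S1. In the 4-bromophenyl member, this is a benzene ring with one bromine, at the ring position opposite the carbon bonded to S1. In the pentafluorophenyl member, it is a benzene ring with fluorine on all five remaining ring carbons: two next to that carbon, two beyond them and one opposite. The group is bonded directly to S1, one end of the S6-S1 bond that breaks, and its own ring atoms take part in no bond that forms or breaks.

Both members give the thiocarbonyl compound `C=S`. The sulfenic acid keeps the group on S1: `OSc1ccc(Br)cc1` from the 4-bromophenyl member and `OSc1c(F)c(F)c(F)c(F)c1F` from the pentafluorophenyl member.

The zero of both barriers is the reactant at its lowest located minimum; both kinds of energy rest on the geometries computed at B3LYP-D3(BJ)/def2-SVP, and the harmonic frequencies are computed there too; which barrier is the lower is said only for gaps over 1.0 kcal/mol; the numbers compared are barriers at B3LYP-D3(BJ)/def2-SVP in the gas phase; a zero-point-corrected energy holds the electronic energy and the zero-point energy of the harmonic vibrations.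

In electronic energy the calculation gives 18.3 kcal/mol for the 4-bromophenyl member and 16.0 kcal/mol for the pentafluorophenyl member, a gap of 2.3 kcal/mol with the pentafluorophenyl member as the lower.

For the 4-bromophenyl member the barrier in the zero-point-corrected energy is 14.8 kcal/mol, for the pentafluorophenyl member it is 12.6 kcal/mol: the pentafluorophenyl member has the lower barrier, by 2.2 kcal/mol.

The 4-bromophenyl member's barrier moves by -3.5 kcal/mol from electronic energy to the zero-point-corrected energy, the pentafluorophenyl member's by -3.4 kcal/mol; the pentafluorophenyl member's barrier less the 4-bromophenyl member's makes a gap of -2.3 kcal/mol before the change and of -2.2 kcal/mol after, a move of 0.1 kcal/mol.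

Over 64 counted pairs, made of 51 reactions of this class, barriers move by 3.5 kcal/mol in the median, gaps by 0.1 kcal/mol, each taken without its sign; in eight of ten pairs the gap moves by 0.2 kcal/mol at most; counted over the 32 pairs whose gap is called in electronic energy: the same order in the zero-point-corrected energy in 30, the other order in none, too close to call in 2; this pair is one of those counted.

When a further pair of the class is taken up, carry the gap over from electronic energy to the zero-point-corrected energy unchanged and allow 0.2 kcal/mol, which covers eight cases of ten; a single barrier is another matter: its median move, 3.5 kcal/mol, is at least twice the gap's, 0.1 kcal/mol; how true the harmonic treatment is lies outside these numbers.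

The gap of this pair moves by 0.1 kcal/mol, which lies within the 0.2 kcal/mol that covers eight cases of ten; and the order stands: the lower barrier is the pentafluorophenyl member's in electronic energy and in the zero-point-corrected energy.

How often such an estimate holds was counted on some computed cases of the class; for further cases it may hold less often.

The def2-SVP basis is too small for the bonds of oxidised sulfur. B3LYP-D3(BJ)/def2-SVP puts the electronic barriers too low: on the same geometries ωB97M-V/def2-TZVP gives 29.9 kcal/mol for the 4-bromophenyl member and 26.4 kcal/mol for the pentafluorophenyl member.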